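What sits at the reacting atoms here? A cyano group on an imine carbon, and on that same carbon a nitrogen that carries a carboxyl group, all in one molecule: `[H]/N=[C:9](\[C:3]#N)[NH:4][C:5](=O)O>>N#[C:3][C:5](=O)O.N=[C:9]=[NH:4]`.

A carbon-carbon bond forms, a carbon-carbon bond breaks, a carbon-nitrogen bond breaks and a carbon-nitrogen single bond becomes a double bond: this pattern the step shares with the other members of its class, steps that start from one molecule, all from two public data sets, all recomputed alike. The sorting looks at the changing bonds and at which of them share an atom, at nothing beyond in the molecule; the members hold up to 10 non-hydrogen atoms.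

Now let's put the labels on the reactant. C9 bears the imine nitrogen with its hydrogen, C3 of the cyano group, and N4. N4 carries one hydrogen and links C9 to C5, and C5 bears the carbonyl oxygen and the hydroxyl group.

Which bonds change? You lose two: C9-C3 breaks, and N4-C5 breaks. One is new: C5-C3 forms, joining the cyano carbon to the carboxyl carbon. N4-C9 rises to a double bond.

How many molecules come out of this one step? Two. You get `N#[C:3][C:5](=O)O`, cyanoformic acid, in which C5 now bears the cyano group in the place of N4. You also get `N=[C:9]=[NH:4]`, carbodiimide, in which C9 is left bonded to its two nitrogens, with a double bond to each.

And at the saddle point? There the reacting atoms C3, C9, N4 and C5 form a ring of four atoms.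

Counted from the minimum at the reactant end of the path: electronic energies, gas phase, geometries from B3LYP-D3(BJ)/def2-SVP throughout. -0.8 kcal/mol: by so much this step's barrier moves from M06-2X/def2-TZVP, 81.2 kcal/mol, to ωB97M-V/def2-TZVP, 80.4 kcal/mol. Among the 162 steps of its class computed alike the median move is -0.3 kcal/mol; between -1.4 kcal/mol and +1.0 kcal/mol lie eight of ten: this step lies inside that span. A small median move, -0.3 kcal/mol: the allowance is what to mind; what carries over to a next step computed alike is the barrier at M06-2X/def2-TZVP plus the class's median, with an allowance of 1.3 kcal/mol, as an estimate of the barrier at ωB97M-V/def2-TZVP: eight of ten or more of the counted steps lay inside. Left as it stands, this step's 81.2 kcal/mol at M06-2X/def2-TZVP lies 0.8 kcal/mol from its barrier at ωB97M-V/def2-TZVP; adding the median gives 80.9 kcal/mol and leaves 0.5 kcal/mol: within the allowance. The 162 steps counted include this step.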